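What happens to the atoms in this step, and what can be said about its barrier?

Begin with the groups at the reacting atoms, as the drawing gives them: `COc1ccc([C@@H:2]2[CH:5]=[CH:4][O:3]2)cc1>>COc1ccc(/[CH:2]=[CH:5]/[CH:4]=[O:3])cc1`.

The step drawn here, read from left to right, is a four-electron ring opening of a 2H-oxete.

C2 bears a para-methoxyphenyl group and one hydrogen, and it is a stereocentre as drawn. C4 and C5 each carry one hydrogen, and O3 carries no substituent. The reactant is a four-membered ring of one oxygen and three carbons, with a single double bond in the ring, C4-C5. Now read across the arrow. O3-C2 breaks, and the ring is open. O3-C4 rises to a double bond. O3 and C4 are the aldehyde group of the product. C4-C5 drops to a single bond. C5-C2 rises to a double bond. The product is an open chain with the para-methoxyphenyl group on C2 and the aldehyde group on C5. These two groups are drawn trans across the new double bond.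

The level is B3LYP-D3(BJ)/def2-SVP throughout, and the kind of energy is electronic; nothing was optimised in a solvent model: the gas-phase geometries are kept, and the energy in such a model is computed on them as they are; barriers are heights above the reactant at its lowest located minimum.

For this step a barrier of 14.3 kcal/mol in the gas phase stands beside one of 13.2 kcal/mol in a conductor-like polarizable continuum model of toluene; the shift with the change of medium is -1.1 kcal/mol.

Among the steps counted for the class, 318 in all, the shifts centre on a median of -0.9 kcal/mol, with eight of ten inside -1.3 kcal/mol to -0.4 kcal/mol; this step is one of the counted; it lies within that span.

If a further step of this class is in question, the estimate of the barrier in the conductor-like model of toluene is the value in the gas phase less 0.9 kcal/mol, plus or minus 0.5 kcal/mol, the farthest that the span runs from its median; no error of a continuum model is in that margin, only the spread of the shift; at 0.5 kcal/mol the margin is over half of the median's 0.9 kcal/mol: the rule says which way the barrier shifts rather than how far.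

With this step's own numbers the rule reads 14.3 kcal/mol less 0.9 kcal/mol, or 13.4 kcal/mol; the calculation in the conductor-like model of toluene gives 13.2 kcal/mol; the two lie 0.2 kcal/mol apart, inside the margin; the barrier in the gas phase, left as it is, lies 1.1 kcal/mol from the value computed in the conductor-like model of toluene.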